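Three bonds have to change in `C[Se@:7](=[O:8])[C:4](C)(C)[CH2:1]Cc1ccco1>>C[Se:7][OH:8].C[C:4](C)=[CH:1]Cc1ccco1`: H1-O8 forms, H1-C1 breaks and C4-Se7 breaks. I read the drawing the way I read any scheme, starting at selenium. Se7 carries a methyl group and O8, and it is bonded to C4, a carbon with two methyl groups of its own. C1 is the neighbour of C4; it holds H1 and a methylene group that leads to the furan ring. O8 takes H1 from C1, Se7 lets go of C4, Se7-O8 drops to a single bond, and C1-C4 rises to a double bond. Two molecules come out: `C[Se:7][OH:8]`, with the former H1 now on O8, and the alkene `CC(C)=CCc1ccco1`. No bond of the furan ring changes in the drawing.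

The step drawn here, read from left to right, is a selenoxide syn elimination.

What I want from the calculation is a figure for this one step, along with some idea of how much that figure depends on the level used. How high does the saddle point stand above the reactant? How much does that height differ from one level to the next? And what reaction energy does each level give?

The saddle point and the minima on both sides were optimised at B3LYP-D3(BJ)/def2-SVP, and the other three levels are single points on those structures. Unless something else is named, barriers are counted from the reactant at its lowest located minimum and given in electronic energy, in the gas phase, at B3LYP-D3(BJ)/def2-SVP.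

I take the change of basis set to begin with: set against B3LYP-D3(BJ)/def2-SVP, B3LYP-D3(BJ)/6-31G(d)//B3LYP-D3(BJ)/def2-SVP raises the barrier, counted from the reactant at its lowest located minimum, by 2.2 kcal/mol; both barriers are in electronic energy in the gas phase. Next comes a change of functional on the same basis set: set against B3LYP-D3(BJ)/def2-SVP, PBE0-D3(BJ)/def2-SVP//B3LYP-D3(BJ)/def2-SVP raises the barrier, counted from the reactant at its lowest located minimum, by 1.5 kcal/mol; both barriers are in electronic energy in the gas phase. With both parts of the name changed, set against B3LYP-D3(BJ)/def2-SVP, ωB97X-D/def2-TZVP//B3LYP-D3(BJ)/def2-SVP raises the barrier, counted from the reactant at its lowest located minimum, by 6.2 kcal/mol; both barriers are in electronic energy in the gas phase.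

Those are the differences; the heights themselves come in the same order of levels. In the calculation, the barrier in electronic energy above the reactant at its lowest located minimum in the gas phase, always with the saddle point and the minima on both sides as optimised at B3LYP-D3(BJ)/def2-SVP, comes to 18.0 kcal/mol at B3LYP-D3(BJ)/def2-SVP, 20.2 kcal/mol at B3LYP-D3(BJ)/6-31G(d), 19.5 kcal/mol at PBE0-D3(BJ)/def2-SVP and 24.2 kcal/mol at ωB97X-D/def2-TZVP.

Now the reaction energies, again level by level. The geometry's own level comes with a 3.4 kcal/mol reaction energy at B3LYP-D3(BJ)/def2-SVP in the gas phase, in electronic energy, between the separate, relaxed molecules of the two sides, and the change of basis set brings a 5.8 kcal/mol reaction energy at B3LYP-D3(BJ)/6-31G(d)//B3LYP-D3(BJ)/def2-SVP in the gas phase, in electronic energy, between the separate, relaxed molecules of the two sides. Beside these stand a 6.1 kcal/mol reaction energy at PBE0-D3(BJ)/def2-SVP//B3LYP-D3(BJ)/def2-SVP in the gas phase, in electronic energy, between the separate, relaxed molecules of the two sides and a 1.6 kcal/mol reaction energy at ωB97X-D/def2-TZVP//B3LYP-D3(BJ)/def2-SVP in the gas phase, in electronic energy, between the separate, relaxed molecules of the two sides.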